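The bonds that have to be made and broken carry their atom labels in the reaction as drawn: `c1cc(C2OCCO2)c[n:7]c1.C[C:3](=[O:4])[O:6][OH:9]>>c1cc(C2OCCO2)c[n+:7]([O-:9])c1.C[C:3]([OH:4])=[O:6]`. As drawn, from left to right, this step is an oxidation of a pyridine at nitrogen to its N-oxide by a peracid. One reactant is a pyridine whose ring nitrogen, N7, is bonded to two ring carbons and bears neither a hydrogen nor a formal charge. One of those two carbons carries a hydrogen, and its other ring neighbour bears a five-membered dioxolane ring, joined through the carbon that stands between the two oxygens of that ring. The other reactant is peracetic acid: C3 carries a methyl group, is double-bonded to O4 and single-bonded to O6, and O6 is linked to O9, which bears H9. N7-O9 forms and O9-O6 breaks, as O9 passes from O6 to N7. O9-H9 breaks and H9-O4 forms, as H9 passes from O9 to O4. C3-O4 drops to a single bond, and O6-C3 rises to a double bond. In the oxidised ring, N7 bears a formal positive charge, and O9, bonded to N7 alone, bears a formal negative charge. The other product is acetic acid. Barriers are heights above the separated molecules; the barriers told here are electronic energies, all at B3LYP-D3(BJ)/def2-SVP; nothing was optimised in a solvent model: the gas-phase geometries are kept, and the energy in such a model is computed on them as they are. This step has a barrier of 11.7 kcal/mol in the gas phase and one of 9.3 kcal/mol in a conductor-like polarizable continuum model of toluene; the shift with the change of medium is -2.4 kcal/mol. Among the steps counted for the class, 57 in all, a median shift of -2.4 kcal/mol is found, and a span of -2.8 kcal/mol to -1.7 kcal/mol for eight of ten; this step, itself counted, lies within that span. Should a further step of the class come up, the barrier in the gas phase less 2.4 kcal/mol serves as the estimate of the one in the conductor-like model of toluene; the margin that goes with the estimate is 0.7 kcal/mol, the span's greatest distance from the median; the margin is on the shift alone, not on how true the continuum model is. For the step at hand, 11.7 kcal/mol less 2.4 kcal/mol gives 9.3 kcal/mol, the very value computed in the conductor-like model of toluene, to the tenth; the barrier in the gas phase, left as it is, lies 2.4 kcal/mol from the value computed in the conductor-like model of toluene.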